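Which groups sit on the reacting atoms of this step? The reaction as drawn is `CC(=O)N[CH:5]=[CH2:3].C[C:10](=[O:2])[O:4][OH:1]>>CC(=O)N[C@@H:5]1[CH2:3][O:1]1.C[C:10]([OH:2])=[O:4]`. As drawn, from left to right, this step is an epoxidation of an alkene by a peracid (the Prilezhaev reaction).

What does the alkene carry? In `[CH2:3]=[CH:5]NC(C)=O` the double bond joins C5 and C3. C5 bears one hydrogen and the nitrogen of an acetamide group, and that nitrogen carries one hydrogen and an acetyl group. C3 is a methylene end with two hydrogens and no substituent.

What does the peracid carry? In `C[C:10](=[O:2])[O:4][OH:1]` a methyl group stands on C10. C10 is doubly bonded to O2 and singly bonded to O4. O4 is joined to O1, and O1 bears H1. The reacting atoms of this molecule form one unbroken group, and the methyl group is the one thing attached to it that stays out of the bond changes.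

Which bonds are lost? Two bonds break, O1-O4 and O1-H1.

Which bonds are new? Three bonds form. C3-O1 and C5-O1 both end on the same oxygen, and H1-O2 is the third. O1 is the atom that passes from one molecule to the other, while H1 stays with the peracid's atoms and moves onto its carbonyl oxygen.

Which bonds change their order? C3-C5 drops to a single bond. O4-C10 rises to a double bond. C10-O2 drops to a single bond.

What is new in the products? In `CC(=O)N[C@@H:5]1[CH2:3][O:1]1` a three-membered ring of C3, C5 and O1 has closed. The other product, `C[C:10](=[O:4])[OH:2]`, is acetic acid, with the former H1 on O2 and O4 as its carbonyl oxygen.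

On geometries from B3LYP-D3(BJ)/def2-SVP throughout: electronic energies in the gas phase, with barriers from the separated molecules. This step's barrier is 11.0 kcal/mol at B3LYP-D3(BJ)/def2-SVP and 11.6 kcal/mol at B3LYP-D3(BJ)/def2-TZVP: it moves by +0.6 kcal/mol. That move has a median of +1.9 kcal/mol in its class (149 steps computed alike) and runs from +0.8 kcal/mol to +3.1 kcal/mol in eight of ten: this step lies under the lower end of that span. A next step of this class computed alike: its barrier at B3LYP-D3(BJ)/def2-SVP plus the class's median, give or take 1.2 kcal/mol, is what to expect at B3LYP-D3(BJ)/def2-TZVP: it held in eight of ten or more of these steps. Held against this step: the sum, 12.9 kcal/mol, lies 1.3 kcal/mol from the barrier at B3LYP-D3(BJ)/def2-TZVP, 11.6 kcal/mol: outside the allowance.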